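What the forecaster had in front of it was a drawing and a list of the bonds that change; it saw no energy, no distance and no charge. The step as drawn runs `CC(=O)O[C:7](/[CH:4]=[N:6]/C)=[N+:8]=[N-:9]>>CC(=O)O[c:7]1[cH:4][n:6](C)[n:9][n:8]1`.

As drawn, from left to right, this step is a ring closure of an alpha-diazoimine to a 1,2,3-triazole.

On the left, C7 carries the acetoxy group and the diazo unit of N8 and N9, and it is joined to C4. C4 in turn is double-bonded to the imine nitrogen N6, which bears a methyl group. On the right, N6 is bonded to N9, and the chain has closed into a ring through C7, C4, N6, N9 and N8. The methyl group stays on N6 and the acetoxy group stays on C7. The one new connection is N6-N9. The list also names C4-C7, N6-C4 and N8-N9, which remain connected on both sides, and nothing breaks.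

The forecaster reasoned that N6 would use its lone pair to attack N9 at the end of the diazo unit. The methyl group on N6 should make that nitrogen a stronger nucleophile. The acetoxy group on C7 was expected to make N9 somewhat less electrophilic. The forecaster argued that the imine and diazo groups were already conjugated, so the chain would need no more than a rotation and a slight bending of the diazo unit. The forecaster reasoned that a diazo compound turning into a triazole should release a great deal of energy. Such a step should have a transition state close to the reactant, with N6 and N9 still well apart. The forecaster concluded with a figure for the barrier, a figure for N6-N9 at the transition state and an early position on the path.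

The calculation locates a transition state with a single imaginary frequency of 177i cm-1. The level is ωB97M-V/def2-TZVP//B3LYP-D3(BJ)/def2-SVP in the gas phase and the energies are given in enthalpy, unless something else is named; a barrier is counted from the minimum at the reactant end of the path. The climb comes out as a barrier of 7.4 kcal/mol in enthalpy above the minimum at the reactant end of the path at ωB97M-V/def2-TZVP//B3LYP-D3(BJ)/def2-SVP in the gas phase. The blind forecast of 12.0 kcal/mol for the barrier in enthalpy above the minimum at the reactant end of the path at ωB97M-V/def2-TZVP//B3LYP-D3(BJ)/def2-SVP in the gas phase lies 4.6 kcal/mol over the calculated value. The whole step comes to a reaction energy of -33.8 kcal/mol in enthalpy between the minima at the two ends of the path at ωB97M-V/def2-TZVP//B3LYP-D3(BJ)/def2-SVP in the gas phase.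

Take the forming bond next, starting from the finished ring, which has N6-N9 at 1.34 Å at the product end of the path. The optimised saddle point has N6-N9 at 2.39 Å at the transition state. The forecast of 2.05 Å for N6-N9 is 0.34 Å shorter than the calculated value.

Now to the bonding: the charges are IAO charges and the bond orders are of Wiberg's kind, in the IAO basis, at B3LYP-D3(BJ)/def2-SVP. The nitrogen with the methyl group has a charge of -0.29 e on N6 at the reactant end of the path and a charge of -0.27 e on N6 at the transition state. The diazo end has a charge of -0.07 e on N9 at the reactant end of the path and a charge of -0.05 e on N9 at the transition state. The new connection appears as N6-N9 with a bond order of 0.27, and N6-N9 stands at 16% of its change in bond order. Beside it stand C4-C7 with a bond order of 1.14, N6-C4 with a bond order of 1.76 and N8-N9 with a bond order of 2.20. Where on the path does that put the saddle point? The blind forecast that the transition state would be early holds: the transition state is early.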